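Which of the two ways of splitting the ring of `C[C@@:9]1(c2cccc(Cl)c2)[CH2:7][C:4](=O)[O:3]1` has the lower barrier, and how do the two transition states differ? The drawn molecule holds a four-membered ring. Its atoms are C9, C7, C4 and O3. C9 is a quaternary carbon: it carries a methyl group and an aryl ring with a chlorine meta to the point of attachment, and it is bonded to the ring oxygen O3 and to the methylene carbon C7. C7 carries two hydrogens and links C9 to C4. C4 is a carbonyl carbon with a doubly bonded oxygen outside the ring, and its bond to O3 closes the ring.

Two opposite pairs of ring bonds can go. One cut is `C[C@@:9]1(c2cccc(Cl)c2)[CH2:7][C:4](=O)[O:3]1>>C[C:9](c1cccc(Cl)c1)=[CH2:7].O=[C:4]=[O:3]`. Here C7-C4 and C9-O3 break, while C7-C9 and O3-C4 each rise to a double bond. The products are an alkene and carbon dioxide. The other cut is `C[C@:9]1(c2cccc(Cl)c2)[CH2:7][C:4](=O)[O:3]1>>C[C:9](c1cccc(Cl)c1)=[O:3].O=[C:4]=[CH2:7]`. Here C7-C9 and O3-C4 break, while C7-C4 and C9-O3 each rise to a double bond. The products are a ketone and ketene. Each bond that breaks on one path rises to a double bond on the other. The reactants drawn for the two cuts are mirror images, but either enantiomer can take either path. For the transition states further on, the charges are IAO charges and the bond orders are of Wiberg's kind, in the IAO basis, at B3LYP-D3(BJ)/def2-SVP.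

The forecaster reasoned that positive charge building on C9 in the loss of carbon dioxide would be stabilized by the methyl group and by the aryl ring. It reasoned that the chlorine would hardly blunt this help. It thought that the negative charge on the departing fragment would spread over both of its oxygens. The forecaster argued that carbon dioxide would be an exceptionally stable fragment and that the alkene would be conjugated with the aryl ring. It argued that cutting C7-C9 would give no comparable stabilization at the methylene end and that ketene would be a less comfortable fragment. The forecaster expected that the loss of carbon dioxide path would have the lower barrier, and it judged that the gap would be clear.

Unless something else is named, an energy here is an electronic energy at ωB97M-V/def2-TZVP on geometries from B3LYP-D3(BJ)/def2-SVP in the gas phase, and a barrier is counted from the reactant at its lowest located minimum. On the order of the two barriers, the blind forecast that the loss of carbon dioxide path would have the lower barrier holds: the barrier in electronic energy above the reactant at its lowest located minimum at ωB97M-V/def2-TZVP//B3LYP-D3(BJ)/def2-SVP in the gas phase on the loss of a ketene path, 54.5 kcal/mol, is higher than that on the loss of carbon dioxide path, 38.2 kcal/mol. The blind forecast of 12.0 kcal/mol for the gap by which the loss of carbon dioxide path would lie below the other, both barriers taken in electronic energy above the reactant at its lowest located minimum at ωB97M-V/def2-TZVP//B3LYP-D3(BJ)/def2-SVP in the gas phase, came out 4.3 kcal/mol too small.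

Between the two transition states, the calculation finds that the barrier in electronic energy above the reactant at its lowest located minimum at ωB97M-V/def2-TZVP//B3LYP-D3(BJ)/def2-SVP in the gas phase of the loss of a ketene path lies 16.3 kcal/mol above that of the loss of carbon dioxide path. The loss of carbon dioxide path is favoured over the loss of a ketene path, of the paths computed. The calculation carries a second pair of barriers as well, and here the barrier in electronic energy above the reactant at its lowest located minimum at B3LYP-D3(BJ)/def2-SVP in the gas phase on the loss of carbon dioxide path, 31.5 kcal/mol, is lower than that on the loss of a ketene path, 47.6 kcal/mol. Turning to the separated products, the reaction energy in electronic energy between the separate, relaxed molecules of the two sides at ωB97M-V/def2-TZVP//B3LYP-D3(BJ)/def2-SVP in the gas phase on the loss of a ketene path, 26.9 kcal/mol, is higher than that on the loss of carbon dioxide path, -7.1 kcal/mol.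

What do the two transition states share? The transition state is central in both paths. On the breaking bonds, the mean share of their change in bond order that the two breaking bonds have made at the transition state of the loss of carbon dioxide path, 57%, and that at the transition state of the loss of a ketene path, 56%, are about the same.

Inside each path, the two breaking bonds need a look of their own. C9-O3 is further along than C7-C4 at the transition state of the loss of carbon dioxide path, and at the transition state of the loss of a ketene path, O3-C4 is less advanced than C7-C9. A single figure for each path describes how evenly the two bonds move, and here the synchronicity at the transition state of the loss of a ketene path, 0.75, is larger than that at the transition state of the loss of carbon dioxide path, 0.53.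

The ring atoms come next, one at a time. For the methylene carbon, the charge on C7 at the transition state of the loss of a ketene path, -0.45 e, is more negative than that at the transition state of the loss of carbon dioxide path, -0.36 e. At the quaternary carbon, the charge on C9 at the transition state of the loss of a ketene path, 0.35 e, is more positive than that at the transition state of the loss of carbon dioxide path, 0.24 e. At the carbonyl carbon, the charge on C4 at the transition state of the loss of carbon dioxide path, 0.55 e, is more positive than that at the transition state of the loss of a ketene path, 0.46 e. The remaining ring atom is the oxygen, where the charge on O3 at the transition state of the loss of carbon dioxide path, -0.54 e, is more negative than that at the transition state of the loss of a ketene path, -0.38 e.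

Does the charge on O3 at the transition state go along with the barrier? In this pair the lower barrier in electronic energy above the reactant at its lowest located minimum at ωB97M-V/def2-TZVP//B3LYP-D3(BJ)/def2-SVP in the gas phase goes with the more negative charge on O3 at the transition state.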